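Take the bonds to make and break straight from the drawing: `CCC[C:8]#[N+:7][S-:3].CS[CH:2]=[CH2:5]>>CCC[C:8]1=[N:7][S:3][CH2:5][C@@H:2]1SC`. Two bonds have to be made, C8-C2 and S3-C5. Nothing has to be broken outright; two multiple bonds each give up one bond's worth. C8-N7 is drawn as a triple bond on the left and drops to a double bond on the right. C2-C5 is drawn as a double bond and drops to a single bond.

Now look at what each molecule brings. In the left-hand one, C8 carries a propyl group and is joined to N7, and N7 is joined to S3, which ends the chain. As drawn, N7 bears a formal plus charge and S3 a formal minus charge, so the molecule has no net charge. The other molecule is a plain alkene with a sulfur on it: C2 carries one hydrogen and a methylthio group, and C5 is the methylene end.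

The ends pair up like this: C8 goes to C2, the carbon with the methylthio group, and S3 goes to C5, the methylene end. Both ends of the three-atom chain bond to the two carbons of the alkene, so a ring closes. The ring in the product has five atoms: walking round it, one meets C8, N7, S3, C5 and C2, and C2 is joined back to C8. The nitrogen-sulfur link stays single and the formal charges are gone. The propyl group stays on C8 and the methylthio group stays on C2, so these two groups end up on neighbouring ring carbons. C2 is a stereocentre, with one configuration written in the product. No hydrogen moves and no atom is lost, so this is a plain addition.

What I want to know next is how high the barrier to this ring is. Each number in a solvent rests on single points at the gas-phase geometries, in electronic energy at B3LYP-D3(BJ)/def2-SVP, and is set against the gas phase; the barrier is counted from the complex of the two partners; up to 0.5 kcal/mol counts as about the same. The calculation finds a barrier of 15.5 kcal/mol in the gas phase for this ring closure. The conductor-like model raises the barrier by 1.5 kcal/mol in acetonitrile and raises it by 0.8 kcal/mol in toluene. SMD raises the barrier by 1.6 kcal/mol in acetonitrile and raises it by 1.0 kcal/mol in toluene. The conductor-like model and SMD lie within 0.5 kcal/mol of each other in the barrier, for each solvent. The charges are IAO charges. As drawn, C8 is the carbon bearing the propyl group, N7 the nitrogen beside it, S3 the end sulfur, C2 the alkene carbon bearing the methylthio group and C5 the methylene end; C8-C2 and S3-C5 form, C8-N7 drops to a double bond and C2-C5 drops to a single bond. Signs aside, the labelled atoms bear about as much charge at the transition state as at the reactant end of the path. In every 100 steps computed alike whose labelled atoms bear about as much charge, signs aside, at the transition state, acetonitrile in the conductor-like model lowers the barrier in 47, raises it in 18 and leaves it about the same in 35: this step belongs to the 18 with the higher barrier; in SMD acetonitrile raises this step's barrier.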